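The bonds to be made and broken stand in the drawn step `[CH2:6]=[N+:9]=[N-:1].C/[CH:5]=[CH:7]\C=O>>C[C@@H:5]1[CH2:6][N:9]=[N:1][C@@H:7]1C=O`. The step drawn here, read from left to right, is a 1,3-dipolar cycloaddition of a diazo compound to an alkene. On the left stands diazomethane, `[CH2:6]=[N+:9]=[N-:1]`, with a methylene carbon C6, a central nitrogen N9 bearing the formal positive charge and a terminal nitrogen N1 bearing the formal negative charge. Its partner, `C/[CH:5]=[CH:7]\C=O`, is an unsaturated aldehyde with a cis-disubstituted alkene: C5 carries a methyl group and C7 carries the aldehyde group. On the product side, C6-C5 is a new bond and N1-C7 is a new bond. C6-N9 drops to a single bond, and C5-C7 drops to a single bond. The formal charges on N9 and N1 are gone. The product, `C[C@@H:5]1[CH2:6][N:9]=[N:1][C@@H:7]1C=O`, is a pyrazoline, a five-membered ring with two adjacent nitrogen atoms. Its ring runs through C5, C6, N9, N1 and C7, and C5 and C7 are stereocentres as drawn. The class is one in which two molecules become one; energies, geometries and harmonic frequencies alike come from B3LYP-D3(BJ)/def2-SVP, gas phase; both reaction energies are differences between the separate, relaxed molecules of the two sides, product side less reactant side; free energies are for ideal gases at 298.15 K, each species at 1 atm. This step has an electronic reaction energy of -28.0 kcal/mol; in free energy it stands at -10.4 kcal/mol: a correction of +17.6 kcal/mol. +14.0 kcal/mol is the entropy term by itself: two freely moving molecules have become one, which trades translation and rotation for vibration; the remaining +3.6 kcal/mol of the correction comes from zero-point energy and thermal enthalpy. Taking every class together, over 22,021 computed steps in which two molecules become one, none larger than 28 non-hydrogen atoms, around a median of +18.1 kcal/mol, four in five of the corrections lie from +16.1 kcal/mol to +19.7 kcal/mol; for a similar step of a class not counted here: add 18.1 kcal/mol to its electronic reaction energy; margin 2.0 kcal/mol. That count is mostly of cycloadditions, though, and a whole class of any kind can lie outside its margin, often at about 15 kcal/mol. In this one class 719 steps are counted: median correction +18.4 kcal/mol, four fifths of them between +17.2 kcal/mol and +19.5 kcal/mol; the step told here stands inside that range. For a further step of the class: add 18.4 kcal/mol to its electronic reaction energy to obtain the one in free energy; margin 1.2 kcal/mol, that range's farthest reach from its median; what the margin covers is the correction's spread, not the error of a reaction energy. The coarser rule, worked on this step, gives -9.9 kcal/mol where the calculation has -10.4 kcal/mol: 0.5 kcal/mol apart, inside the coarser rule's margin of 2.0 kcal/mol. By the class's rule the estimate is -28.0 kcal/mol plus 18.4 kcal/mol, or -9.6 kcal/mol: a gap of 0.8 kcal/mol to the computed -10.4 kcal/mol, inside that rule's margin of 1.2 kcal/mol; on this step the rule by the count of molecules is the closer of the two. On the same geometries the more reliable ωB97M-V/def2-TZVP gives this step an electronic reaction energy of -35.5 kcal/mol.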